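Exam question: follow the step drawn below along its path, and state its barrier, the place of its transition state and its reaction energy.

At the reactant end stands the bicyclic compound `C[C@@]1(C=O)C[C@:7]2(c3ccc(C#N)cc3)[N:8]=[N:9][C@H:6]1[N:4]=[N:5]2`, with all its bonds as drawn. The two bridgehead atoms are C6 and C7. C6 carries one hydrogen, and C7 carries an aryl ring with a cyano group para to C7. Three bridges of two atoms each join these bridgeheads: the nitrogen pair N4 and N5, the nitrogen pair N8 and N9, and a carbon bridge made of a methylene group and a quaternary carbon. That quaternary carbon bears a methyl group and a formyl group. Each nitrogen pair is joined by a double bond, and any two bridges together make a six-membered ring.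

The reaction as drawn is `C[C@@]1(C=O)C[C@:7]2(c3ccc(C#N)cc3)[N:8]=[N:9][C@H:6]1[N:4]=[N:5]2>>C[C@@]1(C=O)C[C:7](c2ccc(C#N)cc2)=[N:8][N:9]=[CH:6]1.[N:4]#[N:5]`. The step drawn here, read from left to right, is a retro-Diels-Alder loss of dinitrogen from the bridged adduct of an azine and an alkene or allene.

Two bonds break, C7-N5 and N4-C6, and these are the bonds that tie the pair N4 and N5 to the bridgeheads. That pair leaves as `[N:4]#[N:5]`, with N5-N4 as its triple bond. In the six-membered ring that stays, `C[C@]1(C=O)[CH:6]=[N:9][N:8]=[C:7](c2ccc(C#N)cc2)C1`, C7-N8 and C6-N9 each rise to a double bond, and N9-N8 drops to a single bond. The aryl ring stands on C7 at both ends of the reaction, and the methyl and formyl groups stand on the quaternary carbon at both ends.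

Unless the sentence names something else, read every energy as electronic energy at B3LYP-D3(BJ)/def2-SVP in the gas phase and every barrier as measured from the minimum at the reactant end of the path. Bond orders are Wiberg bond orders in the IAO basis and charges are IAO charges.

How high is the barrier? The calculation gives a barrier of 8.6 kcal/mol at B3LYP-D3(BJ)/def2-SVP in the gas phase, in electronic energy, above the minimum at the reactant end of the path. Beside it stands a barrier of 11.9 kcal/mol at ωB97M-V/def2-TZVP//B3LYP-D3(BJ)/def2-SVP in the gas phase, in electronic energy, above the minimum at the reactant end of the path.

Where does the transition state lie? In the computed path, the transition state comes at 29% of the stretch of the path in which the bonds change. Judged by how far the bond changes have come at the transition state, 39% on average (under 40% early, over 60% late), the transition state is early; the per cent of the stretch says where it lies on the way, which is another measure. Along the path the bonds change in one stage.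

What lengths and bond orders do C7-N5 and N4-C6 show on the climb? Once 25% of the stretch of the path in which the bonds change lies behind, the electronic energy at B3LYP-D3(BJ)/def2-SVP in the gas phase has come to 8.3 kcal/mol above the minimum at the reactant end of the path; C7-N5 measures 1.82 Å (bond order 0.59), N4-C6 measures 1.65 Å (0.73).

What lengths and bond orders do C7-N5 and N4-C6 show beyond the transition state? Once 74% of that stretch lies behind, the energy has come to -12.2 kcal/mol; C7-N5 measures 2.29 Å (bond order 0.10), N4-C6 measures 2.19 Å (0.13).

From the point at 74% of that stretch the energy has 27.0 kcal/mol yet to fall to the minimum at the product end of the path. The calculation assigns the step a -39.2 kcal/mol reaction energy at B3LYP-D3(BJ)/def2-SVP in the gas phase, in electronic energy, between the minima at the two ends of the path.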